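Notes to self: start from the drawing. The diene `C[C:8]1=[CH:2][CH:4]=[CH:7]C1` is a five-membered ring with a methyl group on its terminus C8. The other terminus, C7, carries a hydrogen, and a ring methylene links C7 back to C8. The alkyne `C[C:3]#[C:5]C#N` has a methyl group on C3 and a cyano group on C5. Both ends of the diene and both ends of the alkyne are different, and that gives two ways to line the molecules up.

The meta path is `C[C:8]1=[CH:2][CH:4]=[CH:7]C1.C[C:3]#[C:5]C#N>>C[C@@:8]12C[C@@H:7]([CH:4]=[CH:2]1)[C:5](C#N)=[C:3]2C`. Here C8-C3 forms and C7-C5 forms. The ortho path is `C[C:8]1=[CH:2][CH:4]=[CH:7]C1.C[C:3]#[C:5]C#N>>C[C@@:8]12C[C@@H:7]([CH:4]=[CH:2]1)[C:3](C)=[C:5]2C#N`. Here C8-C5 forms and C7-C3 forms. In the meta product `C[C:3]1=[C:5](C#N)[C@@H:7]2[CH:4]=[CH:2][C@@:8]1(C)C2` the methyl-bearing C8 is bonded to C3, which carries the second methyl group, and C5 with its cyano group is bonded to C7. In the ortho product `C[C:3]1=[C:5](C#N)[C@@:8]2(C)[CH:2]=[CH:4][C@@H:7]1C2` C8 is bonded to C5 with its cyano group, and C3 with its methyl group is bonded to C7. On either path C2-C4 rises to a double bond, while C8-C2 drops to a single bond, C4-C7 drops to a single bond and C3-C5 drops from a triple to a double bond.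

The forecaster reasoned that an electron-rich diene was meeting an electron-poor alkyne. It reasoned that the methyl group on C8 would push the largest share of frontier density onto the opposite terminus C7. It thought that the cyano group would leave C3 as the most electron-deficient site of the alkyne. The forecaster judged that the pairing of C7 with C3 on the ortho path would be the best match. It argued that the meta path would put the two methyl groups on adjacent carbons. It thought that the ortho path would set the methyl group on C8 beside the slender cyano group. The forecaster expected that the ortho path would have the lower barrier.

Now the energies: what follows is electronic energy at ωB97M-V/def2-TZVP on geometries from B3LYP-D3(BJ)/def2-SVP in the gas phase, with each barrier counted from the separated molecules, wherever nothing else is named. The blind forecast that the ortho path would have the lower barrier does not hold: the barrier in electronic energy above the separated molecules at ωB97M-V/def2-TZVP//B3LYP-D3(BJ)/def2-SVP in the gas phase on the meta path, 18.6 kcal/mol, and that on the ortho path, 19.0 kcal/mol, are about the same.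

Next, each path up to its saddle point. On both paths the reacting atoms form a ring of six atoms at the transition state. One convention covers every figure for how far a bond has come: the bond orders are of Wiberg's kind, in the IAO basis, at B3LYP-D3(BJ)/def2-SVP.

The meta path comes first. Its optimised structure has 2.23 Å for C8-C3 and 2.30 Å for C7-C5 at the meta transition state. The two forming bonds have made 32% of their change in bond order on average, and the calculation adds a synchronicity of 0.91 at the meta transition state.

Now the ortho path. Its saddle point has 2.77 Å for C8-C5 and 1.95 Å for C7-C3 at the ortho transition state. At the ortho transition state, C7-C3 is further along than C8-C5. The two forming bonds have made 33% of their change in bond order on average at the ortho transition state, and alongside that stands a synchronicity of 0.50 at the ortho transition state.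

Now the two paths from their common zero. The barrier in electronic energy above the separated molecules at ωB97M-V/def2-TZVP//B3LYP-D3(BJ)/def2-SVP in the gas phase of the ortho path and that of the meta path lie 0.4 kcal/mol apart, which counts as about the same. The meta path and the ortho path lie too close to name a winner.

What sets the two saddle points apart? Start with the average progress of the new bonds: the mean share of their change in bond order that the two forming bonds have made at the meta transition state, 32%, and that at the ortho transition state, 33%, are about the same. The balance between the two new bonds is the next question, and here the synchronicity at the ortho transition state, 0.50, is smaller than that at the meta transition state, 0.91. As for the position along the path, the transition state is early in both paths.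

Turning to the far end of each path, the reaction energy in electronic energy between the separate, relaxed molecules of the two sides at ωB97M-V/def2-TZVP//B3LYP-D3(BJ)/def2-SVP in the gas phase on the meta path, -37.8 kcal/mol, and that on the ortho path, -38.3 kcal/mol, are about the same. Last comes a second pair of barriers: the barrier in electronic energy above the separated molecules at B3LYP-D3(BJ)/def2-SVP in the gas phase on the meta path, 14.0 kcal/mol, is higher than that on the ortho path, 11.3 kcal/mol.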